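What can be trusted before any energy is the drawing: `C[C:2]#[N+:5][CH2-:3].COC(=O)[CH:7]=[CH2:1]>>COC(=O)[C@@H:7]1[CH2:3][N:5]=[C:2](C)[CH2:1]1`. In `[CH2-:3][N+:5]#[C:2]C` the methyl group sits on C2, and C3 is a methylene end. In `[CH2:1]=[CH:7]C(=O)OC` the ester group sits on C7, and C1 is the unsubstituted end of the double bond. Two bonds form, C2-C1 and C3-C7, while C1-C7 drops to a single bond and C2-N5 drops from a triple to a double bond. The product `COC(=O)[C@@H:7]1[CH2:3][N:5]=[C:2](C)[CH2:1]1` holds a five-membered ring with one nitrogen in it. The other member starts from `[CH:2]#[N+:5][CH2-:3]`, with hydrogen on C2 and everything else unchanged. The group that varies stands directly on an atom that gains a bond.

What should a methyl group on that atom do to the barrier? The forecaster reasoned that the methyl group would push electron density into the dipole, which should strengthen the charge transfer to the acrylate. The forecaster argued that the same group would also stabilize the starting dipole and stiffen its linear carbon-nitrogen-carbon array. Bending that array into the cycloaddition geometry should then cost more distortion energy. The forecaster judged that this penalty would slightly outweigh the orbital gain. It expected the hydrogen member to have the lower barrier, and it guessed a figure for the gap.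

Unless the sentence names something else, read every energy as electronic energy at ωB97M-V/def2-TZVP on geometries from B3LYP-D3(BJ)/def2-SVP in the gas phase and every barrier as measured from the separated molecules. The blind forecast that the hydrogen member would have the lower barrier does not hold: the barrier in electronic energy above the separated molecules at ωB97M-V/def2-TZVP//B3LYP-D3(BJ)/def2-SVP in the gas phase for the hydrogen member, 0.4 kcal/mol, is higher than that for the methyl member, -1.3 kcal/mol. As for the separation between the members, the blind forecast of 1.2 kcal/mol for the gap by which the hydrogen member would lie below the other, both barriers taken in electronic energy above the separated molecules at ωB97M-V/def2-TZVP//B3LYP-D3(BJ)/def2-SVP in the gas phase, came out 2.9 kcal/mol too large. For the one change on C2, the barrier in electronic energy above the separated molecules at ωB97M-V/def2-TZVP//B3LYP-D3(BJ)/def2-SVP in the gas phase of the methyl member lies 1.7 kcal/mol below that of the hydrogen member.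

A sceptic now wants to see each transition state itself. By bond order is meant the Wiberg bond order in the IAO basis, by charge the IAO charge, at B3LYP-D3(BJ)/def2-SVP. Where on the path do the two transition states sit? The transition state is early in both members. The bond to examine is C2-C1, the new bond at the changed atom. How far has it come? C2-C1 has made 19% of its change in bond order at the transition state of the methyl member, and C2-C1 has made 24% of its change in bond order at the transition state of the hydrogen member.

What about the other new bond, C3-C7, and the two alkene carbons? The two members are about the same in the share of its change in bond order that C3-C7 has made, the charge on C1 and the charge on C7, all at the transition state.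

What charge sits on the changed atom itself? The charge on C2 at the transition state of the methyl member, 0.06 e, is more positive than that at the transition state of the hydrogen member, -0.09 e. And what sits on C3, the methylene end? The charge on C3 at the transition state of the hydrogen member, -0.22 e, is more positive than that at the transition state of the methyl member, -0.25 e.

Where does the step end for each member? The reaction energy in electronic energy between the separate, relaxed molecules of the two sides at ωB97M-V/def2-TZVP//B3LYP-D3(BJ)/def2-SVP in the gas phase for the hydrogen member, -76.4 kcal/mol, is higher than that for the methyl member, -78.7 kcal/mol.

One doubt remains: how far does the effect hang on the method behind the energies? The barrier in electronic energy above the separated molecules at B3LYP-D3(BJ)/def2-SVP in the gas phase for the methyl member, -4.3 kcal/mol, is lower than that for the hydrogen member, -2.3 kcal/mol.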